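In `Br[c:5]1o[cH:2][cH:1][cH:6]1`, the two ring carbons next to the ring oxygen carry different groups: C5 bears a bromine atom and C2 bears a hydrogen. In `FC(F)[CH:3]=[O:4]`, C3 bears a difluoromethyl group and a hydrogen, and it is double-bonded to O4.

Which bonds can form? Two bonds form on each path, and the carbonyl unit can add across C2 and C5 in two ways. The meta pairing is drawn as `Br[c:5]1o[cH:2][cH:1][cH:6]1.FC(F)[CH:3]=[O:4]>>FC(F)[C@@H:3]1[C@@H:2]2O[C@@:5](Br)([CH:6]=[CH:1]2)[O:4]1`: C2-C3 forms and C5-O4 forms. The ortho pairing is drawn as `Br[c:5]1o[cH:2][cH:1][cH:6]1.FC(F)[CH:3]=[O:4]>>FC(F)[C@@H:3]1[C@:5]2(Br)O[C@@H:2]([CH:1]=[CH:6]2)[O:4]1`: C5-C3 forms and C2-O4 forms. In both pairings, C3-O4 drops to a single bond and C1-C6 rises to a double bond. Each pairing has an exo path and an endo path, which makes four paths from the same two molecules. At each transition state the reacting atoms form a ring of six atoms.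

What would one expect from the structures alone? The forecaster reasoned that the difluoromethyl group would make C3 strongly electrophilic. It reasoned that bromine on C5 would push electron density toward C2. The forecaster expected that C2 would bond to C3 and that O4 would close onto C5. It thought that the ortho pairing would be electronically mismatched, and it expected that those paths would lie above the meta paths. The forecaster argued that the difluoromethyl group would gain no attraction from an endo approach. It expected that exo would lie below endo within each pairing. The forecaster reasoned that the barriers should rise from exo meta through endo meta and exo ortho to endo ortho.

Unless something else is named, barriers are counted from the separated molecules and given in electronic energy, in the gas phase, at ωB97M-V/def2-TZVP//B3LYP-D3(BJ)/def2-SVP. On the sequence of the four barriers, the blind forecast that the barriers would rise in the order the exo meta path, the endo meta path, the exo ortho path and the endo ortho path does not hold: in rising order of the barrier in electronic energy above the separated molecules at ωB97M-V/def2-TZVP//B3LYP-D3(BJ)/def2-SVP in the gas phase: the endo meta path, 17.4 kcal/mol, and the exo meta path, 17.8 kcal/mol, and the endo ortho path, 18.4 kcal/mol, about the same; the exo ortho path, 20.6 kcal/mol.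

How far have the forming bonds come at each transition state? The charges are IAO charges and the bond orders are of Wiberg's kind, in the IAO basis, at B3LYP-D3(BJ)/def2-SVP.

Take the meta pairing. C2-C3 has covered 63% of the way to its product bond order at the transition state of the exo meta path, and C5-O4 has covered 34% of the way to its product bond order. At the transition state of the exo meta path, C5-O4 is less advanced than C2-C3. On the endo side, C2-C3 has covered 65% of the way to its product bond order at the transition state of the endo meta path, and C5-O4 has covered 35% of the way to its product bond order. At the transition state of the endo meta path, C2-C3 is further along than C5-O4.

Take the ortho pairing next. On the exo side, C5-C3 has covered 57% of the way to its product bond order at the transition state of the exo ortho path, and C2-O4 has covered 41% of the way to its product bond order. On the endo side, C5-C3 has covered 60% of the way to its product bond order at the transition state of the endo ortho path, and C2-O4 has covered 40% of the way to its product bond order.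

What kind of saddle point do these figures describe? The transition state is central in all four paths.

Which charge does O4 carry at these saddle points? The meta pairing shows -0.49 e on O4 at the transition state of the exo meta path and -0.49 e on O4 at the transition state of the endo meta path. The ortho pairing shows -0.46 e on O4 at the transition state of the exo ortho path and -0.47 e on O4 at the transition state of the endo ortho path.

How do the two meta barriers stand to each other? The barrier in electronic energy above the separated molecules at ωB97M-V/def2-TZVP//B3LYP-D3(BJ)/def2-SVP in the gas phase of the endo meta path and that of the exo meta path lie 0.4 kcal/mol apart, which counts as about the same. The endo meta path and the exo meta path lie too close to name a winner.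

And how does the exo ortho path stand to them? The barrier in electronic energy above the separated molecules at ωB97M-V/def2-TZVP//B3LYP-D3(BJ)/def2-SVP in the gas phase of the exo ortho path lies 3.2 kcal/mol above that of the endo meta path. The four paths show a range of 3.2 kcal/mol between the lowest and the highest value of the barrier in electronic energy above the separated molecules at ωB97M-V/def2-TZVP//B3LYP-D3(BJ)/def2-SVP in the gas phase in the series.

The barriers can also be read at the level used for the geometries. There the calculation has a barrier of 15.5 kcal/mol in electronic energy above the separated molecules at B3LYP-D3(BJ)/def2-SVP in the gas phase on the exo meta path. Next comes a barrier of 15.4 kcal/mol in electronic energy above the separated molecules at B3LYP-D3(BJ)/def2-SVP in the gas phase on the endo meta path. The ortho pairing comes to a barrier of 18.3 kcal/mol in electronic energy above the separated molecules at B3LYP-D3(BJ)/def2-SVP in the gas phase on the exo ortho path. Its other path has a barrier of 16.4 kcal/mol in electronic energy above the separated molecules at B3LYP-D3(BJ)/def2-SVP in the gas phase on the endo ortho path.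

What remains is the energy between the two sides of each reaction. In rising order of the reaction energy in electronic energy between the separate, relaxed molecules of the two sides at ωB97M-V/def2-TZVP//B3LYP-D3(BJ)/def2-SVP in the gas phase: the exo meta path, -6.5 kcal/mol; the endo meta path, -5.4 kcal/mol, and the endo ortho path, -5.0 kcal/mol, and the exo ortho path, -4.8 kcal/mol, about the same.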